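Let us start with the bonds. In `N#CC/C=[C:7]1\[CH2:6][C:4](=O)[O:8]1` two ring bonds have to go: C6-C4 breaks, and O8-C7 breaks. Look at what holds them. The ring has four members, C7, C6, C4 and O8, and the two bonds named stand opposite each other in it. Cut both and the ring falls into two pieces: C7 and C6 stay joined and end up in `N#CCC=[C:7]=[CH2:6]`, while C4 and O8 stay joined and leave as `O=[C:4]=[O:8]`. You can read the remaining changes off the drawings as well. C6-C7 rises to a double bond, and C4-O8 rises to a double bond. The cyano group and the methylene next to it sit outside the ring and are drawn the same on both sides of the arrow.

What is open, then? Three things. Do the two ring bonds give way at once or in some sequence? Where along the way does the transition state lie? And how high is the top?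

Before you follow the atoms you need two conventions. On the bookkeeping of the electrons, charges are IAO charges and bond orders are Wiberg bond orders in the IAO basis. On the energies, energies are given in electronic energy at B3LYP-D3(BJ)/def2-SVP in the gas phase, unless something else is named, and a barrier is counted from the minimum at the reactant end of the path.

Now walk along the path from the ring toward the fragments, and keep your eyes on the two distances across the ring. Which of them has stretched, and what is left of each bond order? Stop in the middle of the stretch: at 49% of the stretch of the path in which the bonds change the electronic energy at B3LYP-D3(BJ)/def2-SVP in the gas phase is 48.2 kcal/mol above the minimum at the reactant end of the path, with C6-C4 at 1.75 Å (bond order 0.67), O8-C7 at 2.03 Å (0.40). Put the two bond orders side by side for yourself.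

Is that spot the top? The calculation places it a little way on: the transition state lies at 58% of the stretch of the path in which the bonds change.

What is there to look at next? Go on toward the product end and ask how much still ties the carbon dioxide fragment to the allene carbons, and where the energy stands. There, at 96% of the stretch of the path in which the bonds change the electronic energy at B3LYP-D3(BJ)/def2-SVP in the gas phase is 25.8 kcal/mol above the minimum at the reactant end of the path, with C6-C4 at 2.21 Å (bond order 0.10), O8-C7 at 2.33 Å (0.02).

You have now seen both ring bonds at two places. What does the computed path say on their sequence? Along the path O8-C7 changes before C6-C4.

That leaves the height of the top. On the path you have just walked, the calculation finds a 50.8 kcal/mol barrier in electronic energy above the minimum at the reactant end of the path at B3LYP-D3(BJ)/def2-SVP in the gas phase. With the energy taken again on the same geometries, the top comes out as a 54.3 kcal/mol barrier in electronic energy above the minimum at the reactant end of the path at ωB97M-V/def2-TZVP//B3LYP-D3(BJ)/def2-SVP in the gas phase.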